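Look at the two sides as drawn, `CC(=O)[N-:2][N+:1](C)=[CH2:5].[CH:7]#[CH:4]>>CC(=O)[N:2]1[N:1](C)[CH2:5][CH:7]=[CH:4]1`, and you find an acetyl group on N2, a methyl group on N1 and a methylene end at C5, while C7 and C4 each carry one hydrogen. The step drawn here, read from left to right, is a 1,3-dipolar cycloaddition of an azomethine imine to an alkyne. On the left stand the azomethine imine, negative at N2 and positive at N1, and ethyne. On the right stands one neutral molecule, a five-membered ring with two adjacent nitrogens. Which bonds are new? C5-C7 forms, joining the methylene end to one alkyne carbon, and N2-C4 forms, joining the acetyl-bearing nitrogen to the other. And what becomes of the old bonds? C5-N1, double on the left, drops to a single bond, and C7-C4, triple in ethyne, stands as a double bond in the ring. One set of geometries, optimised at B3LYP-D3(BJ)/def2-SVP, serves both levels; electronic energies in the gas phase are used throughout; by reaction energy is meant the difference between the separate, relaxed molecules of the two sides. At B3LYP/def2-SVP this step's reaction energy is -58.3 kcal/mol; at B3LYP-D3(BJ)/def2-SVP it is -63.8 kcal/mol: the reaction energy shifts by -5.5 kcal/mol. Over 137 counted steps of this class, the shift has its median at -7.9 kcal/mol; -9.4 kcal/mol to -6.8 kcal/mol holds eight of ten; this step is among those counted and lies over that span. For a further step of this class, the class's rule gives its reaction energy at B3LYP-D3(BJ)/def2-SVP as the one at B3LYP/def2-SVP less 7.9 kcal/mol, give or take 1.5 kcal/mol (how far the span above reaches from its median); it is the shift's spread that the margin measures: how near either level comes to the true value is another matter. Worked on this step, -58.3 kcal/mol less 7.9 kcal/mol makes -66.2 kcal/mol; the value computed at B3LYP-D3(BJ)/def2-SVP is -63.8 kcal/mol, a gap of 2.4 kcal/mol, outside the margin.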